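`C/[C:8](C1OCCO1)=[S+:5]\[O-:4].FC(F)(F)[C:7]#[CH:3]`

Exam question: when the group on C8 is changed from 1,3-dioxolan-2-yl to propanoyl, what happens to the barrier and to the transition state of the ring closure with the trifluoromethyl alkyne?

Start with the structures. The 1,3-dioxolan-2-yl member reacts as drawn in `C/[C:8](C1OCCO1)=[S+:5]\[O-:4].FC(F)(F)[C:7]#[CH:3]>>C[C@@:8]1(C2OCCO2)[S:5][O:4][C:7](C(F)(F)F)=[CH:3]1`, and the propanoyl member reacts as drawn in `CCC(=O)/[C:8](C)=[S+:5]/[O-:4].FC(F)(F)[C:7]#[CH:3]>>CCC(=O)[C@:8]1(C)[S:5][O:4][C:7](C(F)(F)F)=[CH:3]1`. Each partner on the left carries a methyl group on C8, which is double-bonded to S5, and S5 is bonded to O4. The alkyne brings C3 and C7. Two bonds form, C8-C3 and O4-C7, and the new ring has five atoms: C8, C3, C7, O4 and S5. C8-S5 drops to a single bond. The changed group stands directly on C8, an atom that gains a bond in this step.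

Four questions are open. Does the barrier move? Does C8-C3, at the changed carbon, respond differently from O4-C7 at the other end of the new ring? How evenly do the two bonds form? Where does the step end?

For the energies, what follows is electronic energy at ωB97M-V/def2-TZVP on geometries from B3LYP-D3(BJ)/def2-SVP in the gas phase, with each barrier counted from the separated molecules, wherever nothing else is named. From the 1,3-dioxolan-2-yl member to the propanoyl member the barrier in electronic energy above the separated molecules at ωB97M-V/def2-TZVP//B3LYP-D3(BJ)/def2-SVP in the gas phase goes up by 1.8 kcal/mol, from 20.6 kcal/mol to 22.4 kcal/mol.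

Now to the transition state of each member, where the bond orders are of Wiberg's kind, in the IAO basis, at B3LYP-D3(BJ)/def2-SVP. The bond to ask about is C8-C3, at the carbon bearing the group, and then O4-C7. How far has each come in the two members? The two members are about the same in the mean share of their change in bond order that the two forming bonds have made, the share of its change in bond order that C8-C3 has made and the share of its change in bond order that O4-C7 has made, all at the transition state.

And how evenly do they change? The calculation finds a synchronicity of 0.89 at the transition state of the 1,3-dioxolan-2-yl member and a synchronicity of 0.94 at the transition state of the propanoyl member. Where on the path do these saddle points lie? The transition state is early in both members.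

Each product holds C8 bonded to both S5 and C3, with a double bond between C3 and C7. For the end of the step, the reaction energy in electronic energy between the separate, relaxed molecules of the two sides at ωB97M-V/def2-TZVP//B3LYP-D3(BJ)/def2-SVP in the gas phase for the 1,3-dioxolan-2-yl member, -56.9 kcal/mol, is lower than that for the propanoyl member, -54.0 kcal/mol.

One last look at the barriers: the barrier in electronic energy above the separated molecules at B3LYP-D3(BJ)/def2-SVP in the gas phase for the propanoyl member, 13.2 kcal/mol, is higher than that for the 1,3-dioxolan-2-yl member, 10.7 kcal/mol.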